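`[CH:8]#[N+:7][NH-:6].C1CC1[CH:2]=[CH2:9]`

C8-C2 and N6-C9 are the two bonds to make in `[CH:8]#[N+:7][NH-:6].C1CC1[CH:2]=[CH2:9]>>C1CC1[C@@H:2]1[CH:8]=[N:7][NH:6][CH2:9]1`. The step drawn here, read from left to right, is a 1,3-dipolar cycloaddition of a nitrile imine to an alkene. The first molecule is a chain of three atoms: C8 carries one hydrogen and is triple-bonded to N7, which bears a positive charge, and N6 carries one hydrogen and a negative charge. The second is an alkene with a cyclopropyl ring on C2, and its partner C9 is a terminal methylene end. No bond is gone outright on the product side: C8-N7, triple on the left, is double on the right, and C2-C9 drops to a single bond. The product is one neutral molecule, a five-membered ring of C2, C8, N7, N6 and C9 with two neighbouring nitrogens. C2 bears the cyclopropyl ring and is drawn as a stereocentre of one defined configuration. Each reaction energy is taken between the separate, relaxed molecules of the two sides; the comparison is of electronic energies in the gas phase; both levels are run on one set of geometries, from B3LYP-D3(BJ)/def2-SVP. For this step the calculation gives a reaction energy of -61.0 kcal/mol at B3LYP-D3(BJ)/def2-SVP and of -66.4 kcal/mol at ωB97M-V/def2-TZVP: the reaction energy shifts by -5.4 kcal/mol. For this class (323 counted steps), the shift has a median of -5.1 kcal/mol, eight of ten from -6.4 kcal/mol to -2.9 kcal/mol; this step, one of those counted, lies inside that span. Given a further step of the class, take 5.1 kcal/mol off its reaction energy at B3LYP-D3(BJ)/def2-SVP to estimate the one at ωB97M-V/def2-TZVP, with a margin of 2.2 kcal/mol, as far as that span reaches from the median; what the margin covers is the shift's spread among the counted steps, not the error of either level. Worked on this step, -61.0 kcal/mol less 5.1 kcal/mol makes -66.1 kcal/mol, against -66.4 kcal/mol at ωB97M-V/def2-TZVP; the difference, 0.3 kcal/mol, is inside the margin.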